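The propanoyl member: `CCC(=O)c1cccc[c:6]1[O:2]/[C:3](C)=[N:7]/C>>CCC(=O)c1cccc[c:6]1[N:7](C)[C:3](C)=[O:2]`. The acetyl member: `CC(=O)c1cccc[c:6]1[O:2]/[C:3](C)=[N:7]/C>>CC(=O)c1cccc[c:6]1[N:7](C)[C:3](C)=[O:2]`.

Each of the two reactions drawn here, read from left to right, is a Chapman rearrangement.

The single change between the two structures lies in the ketone on the aromatic ring: the propanoyl member carries an ethyl group on the ketone's carbonyl carbon, and the acetyl member carries a methyl group there. Each reactant is an aryl imidate. The benzene ring is bonded through its carbon C6 to O2, O2 is bonded to C3, and C3 bears a methyl group and a double bond to N7, which itself bears a methyl group. In both reactions C6-N7 forms and C6-O2 breaks, so the ring passes from oxygen to nitrogen. O2-C3 rises to a double bond and C3-N7 drops to a single bond. The ketone stands on the ring carbon adjacent to C6. Its carbonyl carbon lies two bonds from C6, and the ethyl or methyl group on that carbon is further off from the reacting atoms, neither on an atom that gains or loses a bond nor next to one. The ketone appears unchanged in the products. Each product is a tertiary amide: N7 bears the aryl ring, its methyl group and C3, and C3 bears its methyl group and a double bond to O2.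

All barriers here come from one level, B3LYP-D3(BJ)/def2-SVP, in the gas phase; two barriers that lie 1.0 kcal/mol or less apart count as too close to call; both kinds of energy rest on the geometries computed at B3LYP-D3(BJ)/def2-SVP, and the harmonic frequencies are computed there too; a barrier means, for both members, the height above the reactant at its lowest located minimum; for the free energies every molecule counts as an ideal gas at 1 atm and 298.15 K. In electronic energy, the propanoyl member has a barrier of 33.7 kcal/mol and the acetyl member one of 32.3 kcal/mol: the acetyl member has the lower one, by 1.4 kcal/mol. The propanoyl member comes to a barrier of 33.7 kcal/mol in free energy, the acetyl member to one of 32.0 kcal/mol, a gap of 1.7 kcal/mol with the acetyl member as the lower. From electronic energy to free energy the propanoyl member's barrier moves by 0.0 kcal/mol and the acetyl member's by -0.3 kcal/mol; the gap, the acetyl member's barrier less the propanoyl member's, goes from -1.4 kcal/mol to -1.7 kcal/mol: a move of 0.3 kcal/mol. Across 178 counted pairs of 132 reactions in this class, barriers move by 1.0 kcal/mol in the median, gaps by 0.5 kcal/mol, each taken without its sign; in eight of ten pairs the gap moves by 0.9 kcal/mol at most; counted over the 99 pairs whose gap is called in electronic energy: the same order in free energy in 79, the other order in none, too close to call in 20; the count holds this pair too. Where a further pair of the class comes in, the gap in electronic energy carries over to free energy as it is, within 0.9 kcal/mol in eight cases of ten; a single barrier is another matter: its median move, 1.0 kcal/mol, is at least twice the gap's, 0.5 kcal/mol; these numbers leave aside how near the harmonic treatment comes to the truth. The gap of this pair moves by 0.3 kcal/mol, which lies within the 0.9 kcal/mol of eight in ten; the acetyl member has the lower barrier in electronic energy and in free energy alike: the order holds.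

How often such an estimate holds was counted on some computed cases of the class; for further cases it may hold less often.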